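Look first at what sits around the ring in `O=[C:8]1[CH2:2]/[C:6](=C/Cc2ccccc2)[O:3]1`. You have a four-membered ring with an ester group built into it. Now read the labels. C8 is the carbonyl carbon, and it carries the exocyclic oxygen. O3 is the ring oxygen, bonded to both C8 and C6. C2 is a methylene, bonded to C8 on one side and to C6 on the other. C6 carries an exocyclic double bond, and the outer carbon of that double bond bears a benzyl group.

In how many ways can you cut this ring into two molecules? Cut two opposite sides and you have two pieces. The ring has two such pairs of opposite sides, so you face a fork.

One way is the loss of carbon dioxide: `O=[C:8]1[CH2:2]/[C:6](=C/Cc2ccccc2)[O:3]1>>O=[C:8]=[O:3].C(Cc1ccccc1)=[C:6]=[CH2:2]`. Here C2-C8 and O3-C6 break. C8 leaves with O3 and the carbonyl oxygen as `O=C=O`, and C2 and C6 stay joined in `C=C=CCc1ccccc1`. The other way is the loss of a ketene: `O=[C:8]1[CH2:2]/[C:6](=C/Cc2ccccc2)[O:3]1>>O=[C:8]=[CH2:2].C(Cc1ccccc1)=[C:6]=[O:3]`. Here C2-C6 and C8-O3 break. C2 and C8 leave as `C=C=O`, and C6 keeps O3 and the benzyl-bearing carbon in `O=C=CCc1ccccc1`.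

Which of the two would you pick from the drawing alone? A blind forecaster reasoned from these structures alone. The forecaster reasoned that a vinylic carbon-oxygen bond like O3-C6 would be costly to cut. The forecaster argued that the allene forming on that side would add hardly any product-like stabilisation. On the other path, C8-O3 should be the ring bond most prepared to open. The forecaster pictured C6 and C8 each becoming the central carbon of a cumulene already begun in the reactant. Electrons should then redistribute along an existing conjugation pattern. The forecaster expected that the loss of a ketene path would have the lower barrier, and it judged that a clear gap would separate the two paths.

Barriers are counted from the reactant at its lowest located minimum; unless something else is named they are given in electronic energy, in the gas phase, at ωB97M-V/def2-TZVP//B3LYP-D3(BJ)/def2-SVP. The blind forecast that the loss of a ketene path would have the lower barrier does not hold: the barrier in electronic energy above the reactant at its lowest located minimum at ωB97M-V/def2-TZVP//B3LYP-D3(BJ)/def2-SVP in the gas phase on the loss of carbon dioxide path, 48.7 kcal/mol, is lower than that on the loss of a ketene path, 49.8 kcal/mol. On the margin between the two paths, the blind forecast of 8.0 kcal/mol for the gap by which the loss of a ketene path would lie below the other, both barriers taken in electronic energy above the reactant at its lowest located minimum at ωB97M-V/def2-TZVP//B3LYP-D3(BJ)/def2-SVP in the gas phase, came out 9.1 kcal/mol too large.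

Now follow each path to its transition state. By bond order is meant the Wiberg bond order in the IAO basis, by charge the IAO charge, at B3LYP-D3(BJ)/def2-SVP. Take the loss of carbon dioxide path, and ask where its two breaking bonds stand. C2-C8 stands at 39% of its change in bond order at the transition state of the loss of carbon dioxide path, and O3-C6 stands at 81% of its change in bond order. Read side by side, O3-C6 is further along than C2-C8 at the transition state of the loss of carbon dioxide path. What about the loss of a ketene path? C2-C6 stands at 25% of its change in bond order at the transition state of the loss of a ketene path, and C8-O3 stands at 84% of its change in bond order. At the transition state of the loss of a ketene path, C2-C6 is less advanced than C8-O3. Where does each saddle point stand along its path? The transition state is central in both paths.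

And the separated products? The reaction energy in electronic energy between the separate, relaxed molecules of the two sides at ωB97M-V/def2-TZVP//B3LYP-D3(BJ)/def2-SVP in the gas phase on the loss of carbon dioxide path, 1.9 kcal/mol, is lower than that on the loss of a ketene path, 29.3 kcal/mol.

Now put the barriers beside each other. With the common zero in view, the barrier in electronic energy above the reactant at its lowest located minimum at ωB97M-V/def2-TZVP//B3LYP-D3(BJ)/def2-SVP in the gas phase of the loss of carbon dioxide path lies 1.1 kcal/mol below that of the loss of a ketene path. The loss of carbon dioxide path is favoured over the loss of a ketene path, of the paths computed. For a second look at the same pair of saddle points, the barrier in electronic energy above the reactant at its lowest located minimum at B3LYP-D3(BJ)/def2-SVP in the gas phase on the loss of carbon dioxide path, 44.3 kcal/mol, is lower than that on the loss of a ketene path, 48.3 kcal/mol.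

Which atoms tell the two transition states apart? Begin with the carbonyl carbon: the charge on C8 at the transition state of the loss of a ketene path, 0.55 e, is more negative than that at the transition state of the loss of carbon dioxide path, 0.59 e. Move on to the ring carbon that bears the exocyclic double bond, and the charge on C6 at the transition state of the loss of carbon dioxide path, 0.22 e, is more negative than that at the transition state of the loss of a ketene path, 0.27 e. Then comes the methylene carbon: the charge on C2 at the transition state of the loss of a ketene path, -0.33 e, is more positive than that at the transition state of the loss of carbon dioxide path, -0.39 e. Does the charge on C2 go along with the barrier in this pair?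

In this pair the lower barrier in electronic energy above the reactant at its lowest located minimum at ωB97M-V/def2-TZVP//B3LYP-D3(BJ)/def2-SVP in the gas phase goes with the more negative charge on C2 at the transition state.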